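How high is the barrier of the step `C[C:4](=[O:7])[O:8][CH2:9][CH2:6]c1ncco1>>C[C:4]([OH:7])=[O:8].c1coc([CH:6]=[CH2:9])n1`, and which number deserves that name?

The ester carbon C4 carries a methyl group, the carbonyl oxygen O7 and the alkoxy oxygen O8. O8 is bonded to the methylene carbon C9, and C9 is bonded to C6. C6 bears the hydrogen H6 and the oxazole ring, attached through the ring carbon that lies between nitrogen and oxygen. The new bond is H6-O7, and the bonds H6-C6 and C9-O8 break. C6-C9 rises to a double bond, O8-C4 rises to a double bond and C4-O7 drops to a single bond. At the transition state the reacting atoms form a ring of six atoms.

The step drawn here, read from left to right, is an ester pyrolysis (syn elimination of an acid from a carboxylic or carbonic ester).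

The forecaster reasoned that the oxazole ring on C6 should conjugate with the forming double bond. It expected this to stabilise the transition state and to bring the barrier below that of a plain alkyl ester. It thought that the ring should also acidify H6 a little and help the hydrogen transfer. The forecaster assumed that the products would lie uphill of the ester in electronic energy. It reasoned that conjugation of the new double bond with the ring should offset part of that cost.

For all that follows, the level is ωB97M-V/def2-TZVP//B3LYP-D3(BJ)/def2-SVP in the gas phase and the energies are given in electronic energy, unless something else is named; a barrier is counted from the reactant at its lowest located minimum. The calculation finds a barrier in electronic energy above the reactant at its lowest located minimum at ωB97M-V/def2-TZVP//B3LYP-D3(BJ)/def2-SVP in the gas phase that comes to 46.5 kcal/mol. The blind forecast of 38.0 kcal/mol for the barrier in electronic energy above the reactant at its lowest located minimum at ωB97M-V/def2-TZVP//B3LYP-D3(BJ)/def2-SVP in the gas phase came out 8.5 kcal/mol too low.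

Vibrations enter next, with a barrier in electronic energy with zero-point energy above the reactant at its lowest located minimum at ωB97M-V/def2-TZVP//B3LYP-D3(BJ)/def2-SVP in the gas phase that comes to 42.2 kcal/mol. Thermal terms then give a barrier in enthalpy above the reactant at its lowest located minimum at ωB97M-V/def2-TZVP//B3LYP-D3(BJ)/def2-SVP in the gas phase that comes to 42.1 kcal/mol. Entropy joins them in a barrier in free energy (harmonic, 1 atm) above the reactant at its lowest located minimum at ωB97M-V/def2-TZVP//B3LYP-D3(BJ)/def2-SVP in the gas phase that comes to 42.5 kcal/mol.

The treatment of low modes after Grimme places the entropy of each vibration between that of a harmonic oscillator and that of a free rotor, closer to the rotor the softer the vibration, and leaves zero-point energy and enthalpy harmonic. This treatment gives a barrier in free energy (low modes after Grimme, 1 atm) above the reactant at its lowest located minimum at ωB97M-V/def2-TZVP//B3LYP-D3(BJ)/def2-SVP in the gas phase that comes to 42.3 kcal/mol.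

The standard state comes next, with a barrier in free energy (harmonic, 1 M) above the reactant at its lowest located minimum at ωB97M-V/def2-TZVP//B3LYP-D3(BJ)/def2-SVP in the gas phase that comes to 42.5 kcal/mol. The low-mode treatment has its counterpart in a barrier in free energy (low modes after Grimme, 1 M) above the reactant at its lowest located minimum at ωB97M-V/def2-TZVP//B3LYP-D3(BJ)/def2-SVP in the gas phase that comes to 42.3 kcal/mol.

Where does the count start? The minimum at the reactant end of the path is a starting point of its own, and from it the calculation has a barrier in electronic energy above the minimum at the reactant end of the path at ωB97M-V/def2-TZVP//B3LYP-D3(BJ)/def2-SVP in the gas phase that comes to 46.5 kcal/mol.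

Where does the step lead? The step leads to a reaction energy of 11.0 kcal/mol in electronic energy between the minima at the two ends of the path at B3LYP-D3(BJ)/def2-SVP in the gas phase. It also shows a reaction energy of 12.1 kcal/mol in electronic energy between the minima at the two ends of the path at ωB97M-V/def2-TZVP//B3LYP-D3(BJ)/def2-SVP in the gas phase. The calculation reports a reaction energy of 16.1 kcal/mol in electronic energy between the separate, relaxed molecules of the two sides at ωB97M-V/def2-TZVP//B3LYP-D3(BJ)/def2-SVP in the gas phase. The blind forecast of 8.0 kcal/mol for the reaction energy in electronic energy between the separate, relaxed molecules of the two sides at ωB97M-V/def2-TZVP//B3LYP-D3(BJ)/def2-SVP in the gas phase came out 8.1 kcal/mol too low.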